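Six atoms make up the ring in which the bonds change, and the drawn reaction names them: `CC(=O)O[C:2]([CH:4]=[CH2:3])=[CH2:8].c1cc(C[CH:9]=[O:5])co1>>CC(=O)O[C:2]1=[CH:4][CH2:3][O:5][C@@H:9](Cc2ccoc2)[CH2:8]1`. Read around that ring from the diene `[CH2:3]=[CH:4][C:2](=[CH2:8])OC(C)=O`: C8, C2, C4 and C3 are its four carbons, with the ester group on C2. The aldehyde `[O:5]=[CH:9]Cc1ccoc1` supplies C9 and O5, and the furan ring rides along on the methylene attached to C9. As drawn, from left to right, this step is a hetero-Diels-Alder reaction of a diene with a heterodienophile.

Two bonds form: C8-C9 and C3-O5. C2-C4 rises to a double bond, and C8-C2, C4-C3 and C9-O5 each drop to a single bond. The product `CC(=O)OC1=CCO[C@@H](Cc2ccoc2)C1` is a six-membered ring with one oxygen in it, and the ester group stays on a carbon of the ring double bond. The transition state in the calculation is endo.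

When I plan around a step like this, I want one figure: how high is the barrier? That sounds like a simple request. Counted from what, though, and priced by which method?

What follows is electronic energy at ωB97M-V/def2-TZVP on geometries from B3LYP-D3(BJ)/def2-SVP in the gas phase, with each barrier counted from the separated molecules, wherever nothing else is named. Taken that way, the step has a 21.4 kcal/mol barrier in electronic energy above the separated molecules at ωB97M-V/def2-TZVP//B3LYP-D3(BJ)/def2-SVP in the gas phase.

The two partners also form a complex at the reactant end of the path, and that minimum is a starting point of its own. From there the same saddle point carries a 26.5 kcal/mol barrier in electronic energy above the complex of the two partners at ωB97M-V/def2-TZVP//B3LYP-D3(BJ)/def2-SVP in the gas phase. Now the two zeros at the level that built the geometries. Counted from the complex of the two partners the barrier in electronic energy at B3LYP-D3(BJ)/def2-SVP in the gas phase is 7.4 kcal/mol higher than counted from the separated molecules. One caution: in a basis of this size each partner borrows the other's basis functions once the two are close, which lowers the complex and the transition state by a few kcal/mol against the separated molecules (basis-set superposition).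

Next, leave every structure alone and change only the method that prices it. How far does the number move? Keeping the structures of the saddle point and of the minima on both sides as B3LYP-D3(BJ)/def2-SVP gave them, the barrier in electronic energy above the separated molecules in the gas phase is 15.5 kcal/mol at B3LYP-D3(BJ)/def2-SVP, 21.0 kcal/mol at ωB97X-D/6-311+G(d,p), 18.7 kcal/mol at ωB97X-D/def2-SVP and 21.4 kcal/mol at ωB97M-V/def2-TZVP. Each of two other methods can be held against the one that built the geometries. Set against B3LYP-D3(BJ)/def2-SVP, ωB97X-D/def2-SVP//B3LYP-D3(BJ)/def2-SVP raises the barrier, counted from the separated molecules, by 3.2 kcal/mol; both barriers are in electronic energy in the gas phase. In the same way, set against B3LYP-D3(BJ)/def2-SVP, ωB97X-D/6-311+G(d,p)//B3LYP-D3(BJ)/def2-SVP raises the barrier, counted from the separated molecules, by 5.5 kcal/mol; both barriers are in electronic energy in the gas phase.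

Where does the step lead, once the ring has closed? The step has a -20.4 kcal/mol reaction energy in electronic energy between the minima at the two ends of the path at B3LYP-D3(BJ)/def2-SVP in the gas phase. The ring closure shows a -23.9 kcal/mol reaction energy in electronic energy between the minima at the two ends of the path at ωB97M-V/def2-TZVP//B3LYP-D3(BJ)/def2-SVP in the gas phase.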